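Start with the two molecules as drawn. In acetic acid, `C[C:5](=O)[OH:7]`, the carbon C5 carries a methyl group, a doubly bonded oxygen and the hydroxyl oxygen O7. In formamide, `N[CH:3]=[O:4]`, the carbon C3 carries an amino group, one hydrogen and the doubly bonded oxygen O4. The product `C[C:5](=O)[O:4][C@@H:3](N)[OH:7]` has C3 bearing four different groups: the amino group, the hydrogen, the hydroxyl oxygen O7 and the oxygen O4, which now links C3 to the acetyl carbon C5.

To get there, the hydroxyl group must leave the acid carbon and end up on the formamide carbon, while the formamide oxygen takes its place. In bond terms, O7-C3 forms and C5-O4 forms, C5-O7 breaks, and C3-O4 drops to a single bond. The hydrogen on O7 stays on O7 throughout. At the saddle point the reacting atoms C3, O4, C5 and O7 form a ring of four atoms.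

The saddle point and the minima on both sides of it were optimised at B3LYP-D3(BJ)/def2-SVP, and every other level is a single point on those structures. How high is the climb through this four-membered ring, and how far does the answer depend on the level that is asked?

A word on conventions comes first: what follows is electronic energy at B3LYP-D3(BJ)/def2-SVP in the gas phase wherever nothing else is named, with each barrier counted from the separated molecules.

The dispersion term can be looked at on its own: at B3LYP-D3(BJ)/def2-SVP, in electronic energy, the D3(BJ) dispersion term lowers the barrier, counted from the separated molecules, by 4.0 kcal/mol. Next come the two levels with the other basis set. For one of them, in electronic energy in the gas phase, the change from B3LYP-D3(BJ)/def2-SVP to M06-2X/def2-TZVP//B3LYP-D3(BJ)/def2-SVP raises the barrier, counted from the separated molecules, by 2.9 kcal/mol. For the other, in electronic energy in the gas phase, the change from B3LYP-D3(BJ)/def2-SVP to ωB97M-V/def2-TZVP//B3LYP-D3(BJ)/def2-SVP raises the barrier, counted from the separated molecules, by 1.6 kcal/mol.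

With the shifts told, the barriers can be set side by side for this exchange of oxygens: the barrier in electronic energy above the separated molecules in the gas phase, always with the saddle point and the minima on both sides as optimised at B3LYP-D3(BJ)/def2-SVP, comes to 45.4 kcal/mol at B3LYP-D3(BJ)/def2-SVP, 49.4 kcal/mol at B3LYP/def2-SVP, 48.3 kcal/mol at M06-2X/def2-TZVP and 47.0 kcal/mol at ωB97M-V/def2-TZVP.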